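`Fc1ccc([N:7]=[N+:5]=[N-:2])cc1.C[C:1](C)=[CH2:8]`

Two new bonds have to be made, N7-C8 and N2-C1, and where do their atoms start out? Read the step as drawn: `Fc1ccc([N:7]=[N+:5]=[N-:2])cc1.C[C:1](C)=[CH2:8]>>C[C:1]1(C)[N:2]=[N:5][N:7](c2ccc(F)cc2)[CH2:8]1`. The step drawn here, read from left to right, is a 1,3-dipolar cycloaddition of an azide to an alkene.

On the left you have two molecules. One is an aryl azide, a chain of three nitrogens, N7, N5 and N2, attached through N7 to a benzene ring with fluorine para to that nitrogen. N5 bears a formal positive charge, and N2 bears a formal negative one. The other is isobutene, an alkene with a double bond between C1 and C8. On the right you have one molecule, built around a ring of five atoms: three nitrogens and two carbons. What is new in it? N7 is joined to C8, and N2 is joined to C1. What is gone? C8-C1 drops to a single bond, N7-N5 drops to a single bond, and the two formal charges on N5 and N2 are gone. The one double bond of the ring joins N2 and N5. And what sits at the reacting atoms? C1 carries two methyl groups, C8 carries two hydrogens, N7 carries the fluorinated benzene ring, and N2 carries nothing beyond its ring neighbours.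

The geometries come from B3LYP-D3(BJ)/def2-SVP and stay the same at both levels; reaction energies are differences between the separate, relaxed molecules of the two sides; the energies are electronic, in the gas phase. This step's reaction energy reads -28.7 kcal/mol at B3LYP-D3(BJ)/def2-SVP and -31.6 kcal/mol at ωB97M-V/def2-TZVP, a shift of -2.9 kcal/mol. For this class (636 counted steps), shifts run from -3.9 kcal/mol to -1.6 kcal/mol in eight cases of ten, with a median of -2.8 kcal/mol; this step, one of those counted, lies inside that span. As to a further step of the class, take 2.8 kcal/mol off its reaction energy at B3LYP-D3(BJ)/def2-SVP to estimate the one at ωB97M-V/def2-TZVP, with a margin of 1.2 kcal/mol (how far that span reaches from its median); what the margin covers is the shift's spread among the counted steps, not the error of either level. On this step: -28.7 kcal/mol less 2.8 kcal/mol gives -31.5 kcal/mol, where ωB97M-V/def2-TZVP gives -31.6 kcal/mol; the difference, 0.1 kcal/mol, is inside the margin.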